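What sits on the reacting atoms as drawn? Take `CS/[CH:8]=[CH:2]/[CH:5]=[CH2:4].C1COC([CH:1]=[O:6])O1>>CS[C@@H:8]1[CH:2]=[CH:5][CH2:4][O:6][C@@H:1]1C1OCCO1`. The diene `[CH2:4]=[CH:5]/[CH:2]=[CH:8]/SC` carries a methylthio group on C8, and its other terminus, C4, is a methylene end. The aldehyde `[O:6]=[CH:1]C1OCCO1` brings C1 and O6, and C1 bears a hydrogen and a 1,3-dioxolan-2-yl group. All six members use this diene and the same atom labels. In each, C8-C1 forms and C4-O6 forms, and a six-membered ring containing one oxygen closes. C8-C2 and C5-C4 drop to single bonds, C2-C5 rises to a double bond and C1-O6 drops to a single bond.

What differs? The group on C1, and the thing to check is what stands on the atom attached to C1. In the aldehyde `[O:6]=[CH:1]C(F)F` that atom carries two fluorines. In the acetoxymethyl member it is a methylene carbon bearing an ester oxygen. In the 1,3-dioxolan-2-yl member it is a ring carbon between two oxygens, and in the aldehyde `[O:6]=[CH:1]c1ncco1` it is a carbon of a five-membered ring, between oxygen and nitrogen. The propyl and cyclobutyl groups hold carbon and hydrogen alone. Four aldehydes put heteroatoms on the atom next to C1, and two put none.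

Can the structures alone rank the members? The forecaster reasoned that the flow of electrons from the diene into the carbonyl would govern the barrier, and that a more electron-poor C1 would give a lower one. The forecaster expected that the difluoromethyl group would pull hardest by induction and give the lowest barrier. The forecaster judged that the oxazol-2-yl group would come next, being a flat ring short of electrons. The acetoxymethyl group should follow with a weaker pull. The 1,3-dioxolan-2-yl group was expected just behind it, since its branched centre should hinder the approach. The forecaster thought that the two alkyl groups would donate electrons, and that propyl would stay ahead of cyclobutyl, whose branched carbon should leave it with the highest barrier.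

How high are the barriers, then? Here the level is ωB97M-V/def2-TZVP//B3LYP-D3(BJ)/def2-SVP in the gas phase, energies are told in electronic energy and a barrier is measured from the separated molecules, save where something else is named. Concerning the six barriers, the blind forecast that the barriers would rise in the order the difluoromethyl member, the oxazol-2-yl member, the acetoxymethyl member, the 1,3-dioxolan-2-yl member, the propyl member and the cyclobutyl member does not hold: in rising order of the barrier in electronic energy above the separated molecules at ωB97M-V/def2-TZVP//B3LYP-D3(BJ)/def2-SVP in the gas phase: the 1,3-dioxolan-2-yl member, 20.5 kcal/mol; the difluoromethyl member, 21.9 kcal/mol, and the oxazol-2-yl member, 22.9 kcal/mol, about the same; the acetoxymethyl member, 24.1 kcal/mol; the cyclobutyl member, 26.1 kcal/mol; the propyl member, 27.5 kcal/mol. The series spans a range of 7.0 kcal/mol between the lowest and the highest value of the barrier in electronic energy above the separated molecules at ωB97M-V/def2-TZVP//B3LYP-D3(BJ)/def2-SVP in the gas phase in the series.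

What else changes from member to member? Start with the reaction energy. In rising order of the reaction energy in electronic energy between the separate, relaxed molecules of the two sides at ωB97M-V/def2-TZVP//B3LYP-D3(BJ)/def2-SVP in the gas phase: the difluoromethyl member, -33.1 kcal/mol; the 1,3-dioxolan-2-yl member, -29.5 kcal/mol, and the acetoxymethyl member, -28.6 kcal/mol, about the same; the cyclobutyl member, -27.4 kcal/mol; the propyl member, -26.2 kcal/mol, and the oxazol-2-yl member, -25.3 kcal/mol, about the same. Does the reaction energy go along with the barrier here?

Among the six members, in nine of the twelve pairs that differ in both, the lower barrier in electronic energy above the separated molecules at ωB97M-V/def2-TZVP//B3LYP-D3(BJ)/def2-SVP in the gas phase goes with the lower reaction energy between the separate, relaxed molecules of the two sides, in the other three with the higher; in two further pairs the barrier differs though the reaction energy does not.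

Now to the transition states: charges are IAO charges and bond orders are Wiberg bond orders in the IAO basis, at B3LYP-D3(BJ)/def2-SVP. Does the geometry of the saddle point differ? Take C8-C1 across the six. In rising order of the length of C8-C1 at the transition state: the acetoxymethyl member, 2.08 Å, and the 1,3-dioxolan-2-yl member, 2.09 Å, and the difluoromethyl member, 2.09 Å, and the propyl member, 2.09 Å, and the cyclobutyl member, 2.11 Å, about the same; the oxazol-2-yl member, 2.22 Å. For C4-O6 two members will do as a check: the calculation has a C4-O6 distance of 1.84 Å at the transition state of the oxazol-2-yl member beside a C4-O6 distance of 1.97 Å at the transition state of the difluoromethyl member. Where on the path do the saddle points stand? The transition state is central in all six members. One member can be pinned down bond by bond. C8-C1 and C4-O6 are about equally far along at the transition state of the cyclobutyl member.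

What of the charge on O6, the atom that takes up a new bond? In rising order of the charge on O6 at the transition state: the 1,3-dioxolan-2-yl member, -0.43 e, and the acetoxymethyl member, -0.43 e, and the cyclobutyl member, -0.43 e, and the difluoromethyl member, -0.43 e, and the propyl member, -0.43 e, about the same; the oxazol-2-yl member, -0.39 e. And on C1, its partner in the carbonyl? In rising order of the charge on C1 at the transition state: the difluoromethyl member, 0.10 e, and the oxazol-2-yl member, 0.11 e, and the 1,3-dioxolan-2-yl member, 0.12 e, about the same; the acetoxymethyl member, 0.15 e, and the cyclobutyl member, 0.15 e, and the propyl member, 0.17 e, about the same. Does the charge on C1 at the transition state go along with the barrier?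

Among the six members, in every pair that differs in both, the lower barrier in electronic energy above the separated molecules at ωB97M-V/def2-TZVP//B3LYP-D3(BJ)/def2-SVP in the gas phase goes with the less positive charge on C1 at the transition state; in five further pairs the barrier differs though that charge does not.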